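How high is the barrier for the moving ring in this molecule? The case is this one: `c1cccc(CCCCC(=O)[C@@H]2CCCN2C([C:1](=O)[CH:7]2[CH2:2][CH2:3][CH2:5][CH2:6][CH2:4]2)=O)c1`. The moving part is the ring C7-C4-C6-C5-C3-C2, and everything else hangs from it by a single bond. C7 carries C1, a carbonyl carbon bonded to a second carbonyl and through it to the nitrogen of a five-membered ring. A ketone on that ring leads through a saturated chain to a phenyl group. The step is a cyclohexane ring leaving its chair. C1 on C7 is equatorial in the starting chair. The structures and energies are those of OrbMol v2 (a neural network potential).

The forecaster, given only the drawing and the motion, took the ring for an ordinary saturated carbocycle with one substituent and let the parent ring's energetics dominate. Leaving the chair forced several ring bonds toward eclipsing, and the forecaster placed the summit at a half-chair-like arrangement with a run of ring atoms nearly coplanar, whose torsional strain set the barrier. C1 was judged an undemanding neighbour, planar with its bulk pointing away from the ring, able to rotate about the C7 bond into a pseudo-equatorial or isoclinal site and avoid flagpole contacts, though in fact the ring's pucker, not that rotation, sets the site. That substituent was expected to shift the parent figure only a trifle, perhaps downward if C7 sat away from the most eclipsed region. The nitrogen ring and the phenyl-bearing chain were treated as remote spectators, whose folding could add only a minor attractive term. The twist-boat, keeping some eclipsing and transannular strain, was taken for a true minimum lying above the chair by about the parent gap.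

Numbers mean gas-phase electronic energy, measured from the first minimum. The calculation finds a 10.7 kcal/mol barrier. The path was traced from one starting conformer. The two minima are a chair and a twist-boat. The ring's puckering amplitude moves from 0.57 Å through 0.58 Å in the transition structure to 0.76 Å. Counted from the start, the final form is 5.9 kcal/mol higher. The same path gives 4.8 kcal/mol for the reverse step. The potential mimics ωB97M-V with def2-TZVPD. The guess of 10.4 kcal/mol for the barrier came out 0.3 kcal/mol too low. The opposite chair lies beyond this step and was not calculated. On the end minus the start the forecaster named 5.5 kcal/mol, which is 0.4 kcal/mol too low.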